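In `CC[C:5]#[N+:1][CH2-:2]` an ethyl group sits on C5, N1 stands next to it, and C2 at the far end is a bare methylene carrying the formal negative charge. In `C/[CH:6]=[CH:7]/C1OCCO1` a methyl group sits on C6, and C7 carries a cyclic acetal group. What do these two make as drawn? The change is `CC[C:5]#[N+:1][CH2-:2].C/[CH:6]=[CH:7]/C1OCCO1>>CC[C:5]1=[N:1][CH2:2][C@H:7](C2OCCO2)[C@H:6]1C`. C5-C6 and C2-C7 form, C6-C7 drops to a single bond, C5-N1 drops from a triple to a double bond, and a ring closes through C5, N1, C2, C7 and C6.

As drawn, from left to right, this step is a 1,3-dipolar cycloaddition of a nitrile ylide to an alkene.

What could be judged from the structures alone? The forecaster reasoned that the ylide should be among the most reactive dipoles. It expected the alkene to offer no strong polarization to ease the addition, and the substituents on both alkene carbons should add to the barrier. The forecaster argued that the charge separation of the dipole would be discharged into a neutral cyclic imine. It expected two pi bonds to give way to two new sigma bonds, and the reaction energy should be negative.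

How high is the barrier in the calculation? For all that follows, the level is ωB97M-V/def2-TZVP//B3LYP-D3(BJ)/def2-SVP in the gas phase, the energies are given in electronic energy and a barrier is counted from the separated molecules, unless something else is named. The step has a 5.4 kcal/mol barrier at ωB97M-V/def2-TZVP//B3LYP-D3(BJ)/def2-SVP in the gas phase, in electronic energy, above the separated molecules. The blind forecast of 9.0 kcal/mol for the barrier in electronic energy above the separated molecules at ωB97M-V/def2-TZVP//B3LYP-D3(BJ)/def2-SVP in the gas phase proved 3.6 kcal/mol too high.

Where else can the count begin? Beside the separated molecules stands the complex of the two partners, the minimum at the reactant end of the path. Counted from the complex of the two partners the barrier in electronic energy at B3LYP-D3(BJ)/def2-SVP in the gas phase is 7.3 kcal/mol higher than counted from the separated molecules. One caution: in a basis of this size each partner borrows the other's basis functions once the two are close, which lowers the complex and the transition state by a few kcal/mol against the separated molecules (basis-set superposition).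

What does that second starting point give with the energies used above? The calculation finds an 11.1 kcal/mol barrier at ωB97M-V/def2-TZVP//B3LYP-D3(BJ)/def2-SVP in the gas phase, in electronic energy, above the complex of the two partners.

How much does the number depend on the level, with the structures held fixed? Level after level on the same structures (the saddle point and the minima on both sides, from B3LYP-D3(BJ)/def2-SVP), the barrier in electronic energy above the separated molecules in the gas phase reads 2.6 kcal/mol at B3LYP-D3(BJ)/def2-SVP, 3.1 kcal/mol at PBE0-D3(BJ)/def2-TZVP, 5.6 kcal/mol at ωB97X-D/6-311+G(d,p), 6.7 kcal/mol at ωB97X-D/def2-TZVP and 5.4 kcal/mol at ωB97M-V/def2-TZVP. Step by step, from B3LYP-D3(BJ)/def2-SVP to PBE0-D3(BJ)/def2-TZVP//B3LYP-D3(BJ)/def2-SVP the barrier, counted from the separated molecules, moves by 0.5 kcal/mol: the two values count as about the same; both barriers are in electronic energy in the gas phase. Next, from B3LYP-D3(BJ)/def2-SVP to ωB97X-D/6-311+G(d,p)//B3LYP-D3(BJ)/def2-SVP the barrier, counted from the separated molecules, rises by 3.0 kcal/mol; both barriers are in electronic energy in the gas phase. A third comparison remains: from B3LYP-D3(BJ)/def2-SVP to ωB97X-D/def2-TZVP//B3LYP-D3(BJ)/def2-SVP the barrier, counted from the separated molecules, rises by 4.1 kcal/mol; both barriers are in electronic energy in the gas phase.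

Where does the step lead? The path shows a reaction energy of -66.5 kcal/mol at B3LYP-D3(BJ)/def2-SVP in the gas phase, in electronic energy, between the minima at the two ends of the path. It also shows a reaction energy of -74.4 kcal/mol at ωB97M-V/def2-TZVP//B3LYP-D3(BJ)/def2-SVP in the gas phase, in electronic energy, between the minima at the two ends of the path. The separated molecules give a reaction energy of -80.0 kcal/mol at ωB97M-V/def2-TZVP//B3LYP-D3(BJ)/def2-SVP in the gas phase, in electronic energy, between the separate, relaxed molecules of the two sides. The blind forecast of -66.0 kcal/mol for the reaction energy in electronic energy between the separate, relaxed molecules of the two sides at ωB97M-V/def2-TZVP//B3LYP-D3(BJ)/def2-SVP in the gas phase proved 14.0 kcal/mol too high.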